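Take the reaction as drawn and read off what sits on the reacting atoms: `C[C:7](F)=[C:8]=O.C1C[CH:5]=[CH:9]1>>C[C@@:7]1(F)[C:8](=O)[C@@H:9]2CC[C@H:5]12`. As drawn, from left to right, this step is a [2+2] cycloaddition of a ketene with an alkene to a cyclobutanone. What does the ketene carry? C7 bears a methyl group and a fluorine and is double-bonded to C8, whose other double bond goes to oxygen. And the alkene? It is cyclobutene: C5 and C9 each carry one hydrogen, share the double bond, and are each bonded to a methylene group of the four-membered ring. Which bonds change? C7-C5 forms and C8-C9 forms. C7-C8 drops to a single bond, and C9-C5 drops to a single bond. You now have a new four-membered ring of C7, C8, C9 and C5, fused to the old ring at C9 and C5, and C7, C9 and C5 are drawn as defined stereocentres. A barrier is counted from the separated molecules; nothing was optimised in a solvent model: the gas-phase geometries are kept, and the energy in such a model is computed on them as they are; barriers are told in electronic energy, at B3LYP-D3(BJ)/def2-SVP. For this step a barrier of 8.0 kcal/mol in the gas phase stands beside one of 5.2 kcal/mol in a conductor-like polarizable continuum model of acetonitrile; the shift with the change of medium is -2.8 kcal/mol. Taking the 72 counted steps of the class together, the barrier shifts by a median of -3.5 kcal/mol, in eight of ten steps by -5.8 kcal/mol to -1.8 kcal/mol; this step is one of the counted; it lies within that span. Where a further step of this class comes in, to get the barrier in the conductor-like model of acetonitrile, take 3.5 kcal/mol off the one in the gas phase, the margin being 2.3 kcal/mol, the span's greatest distance from the median; what the margin covers is the shift's spread among the counted steps, not a model's error; more than half of the median shift is margin here (2.3 kcal/mol of 3.5 kcal/mol): the direction carries to a further step, the size much less so. Taking this step as the case, 8.0 kcal/mol less 3.5 kcal/mol is 4.5 kcal/mol; in the conductor-like model of acetonitrile the calculation finds 5.2 kcal/mol, a distance of 0.7 kcal/mol, inside the margin; without the 3.5 kcal/mol of the rule the gap is 2.8 kcal/mol.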